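`CO[B:9](OC)[CH2:7][C:1]#[C:3]C(F)F.FC(F)[CH:8]=[O:6]`

Note to self: drawing before numbers. B9 carries two methoxy groups and the methylene carbon C7. C7 is joined to C1, C1 is triple-bonded to C3, and C3 bears a difluoromethyl group. The partner has a difluoromethyl group too, on the carbonyl carbon C8, which also bears one hydrogen and is double-bonded to O6. Written out, the step is `CO[B:9](OC)[CH2:7][C:1]#[C:3]C(F)F.FC(F)[CH:8]=[O:6]>>CO[B:9](OC)[O:6][C@@H:8](C(F)F)[C:3](C(F)F)=[C:1]=[CH2:7]`.

As drawn, from left to right, this step is a propargylboration of an aldehyde, in which the far end of the triple bond takes the carbonyl carbon over a ring of six.

Reading the two sides against each other: C3-C8 is a new bond, B9-O6 is a new bond, and C7-B9 breaks. That makes two bonds forming and one breaking. C1-C7 rises to a double bond, and O6-C8 drops to a single bond. C3-C1 is drawn triple on the left and double on the right. At the saddle point the reacting atoms form a ring of six: B9, C7, C1, C3, C8 and O6.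

The saddle point and the minima on both sides were optimised at B3LYP-D3(BJ)/def2-SVP, and each other level here is a single point on those structures. Three things to pin down. How high is the saddle point at the geometry's own level? How much does that number depend on where the count starts? What do the other two levels give for this same saddle point?

The level is B3LYP-D3(BJ)/def2-SVP in the gas phase, the energies are given in electronic energy and a barrier is counted from the separated molecules, unless something else is named. For the separated molecules, the calculation has a barrier of 1.4 kcal/mol in electronic energy above the separated molecules at B3LYP-D3(BJ)/def2-SVP in the gas phase. The whole step, from the reactants to the product, comes with a reaction energy that comes to -58.1 kcal/mol in electronic energy between the separate, relaxed molecules of the two sides at B3LYP-D3(BJ)/def2-SVP in the gas phase.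

And from the complex of the two partners? The saddle point stands at a barrier of 11.6 kcal/mol in electronic energy above the complex of the two partners at B3LYP-D3(BJ)/def2-SVP in the gas phase. Counted from the complex of the two partners the barrier in electronic energy at B3LYP-D3(BJ)/def2-SVP in the gas phase is 10.2 kcal/mol higher than counted from the separated molecules. The depth of the complex is no sharp number here: in a double-zeta basis close partners borrow each other's basis functions, and that lowers both the complex and the transition state by a few kcal/mol against the separated molecules.

Now for the other levels, taken one name at a time. On those same geometries, the next single point yields a barrier of 9.2 kcal/mol in electronic energy above the separated molecules at B3LYP/def2-SVP//B3LYP-D3(BJ)/def2-SVP in the gas phase. Going from B3LYP-D3(BJ)/def2-SVP to B3LYP/def2-SVP//B3LYP-D3(BJ)/def2-SVP, in electronic energy in the gas phase, raises the barrier, counted from the separated molecules, by 7.8 kcal/mol. For the whole step, the entry is a reaction energy that comes to -52.0 kcal/mol in electronic energy between the separate, relaxed molecules of the two sides at B3LYP/def2-SVP//B3LYP-D3(BJ)/def2-SVP in the gas phase.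

One more name remains. On the same geometries, the remaining single point has a barrier of 5.2 kcal/mol in electronic energy above the separated molecules at PBE0-D3(BJ)/def2-TZVP//B3LYP-D3(BJ)/def2-SVP in the gas phase. Going from B3LYP-D3(BJ)/def2-SVP to PBE0-D3(BJ)/def2-TZVP//B3LYP-D3(BJ)/def2-SVP, in electronic energy in the gas phase, raises the barrier, counted from the separated molecules, by 3.8 kcal/mol. For the whole step, the entry is a reaction energy that comes to -52.6 kcal/mol in electronic energy between the separate, relaxed molecules of the two sides at PBE0-D3(BJ)/def2-TZVP//B3LYP-D3(BJ)/def2-SVP in the gas phase.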